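Start with what is drawn, and trust nothing else yet: `F/[CH:4]=[CH:5]/[CH:1]=[CH2:8].O=C1NC(=O)[CH:7]=[CH:6]1>>O=C1NC(=O)[C@@H:7]2[C@@H:4](F)[CH:5]=[CH:1][CH2:8][C@H:6]12`. A fluorine sits on C4, one end of the four-carbon chain C4, C5, C1, C8. C8, at the other end, carries only hydrogens. C6 and C7 are doubly bonded to each other in a five-membered ring, and each stands next to a carbonyl group; a nitrogen links the two carbonyl carbons. Two new bonds must form, C8-C6 and C4-C7. C1-C5 rises to a double bond. C8-C1 drops to a single bond, C5-C4 drops to a single bond, and C6-C7 drops to a single bond. The step drawn here, read from left to right, is a Diels-Alder reaction. The reacting atoms form a ring of six atoms at the transition state, and this path is the exo one.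

What can be argued from these groups alone? The forecaster reasoned that the ring's alkene would be strongly activated, since both of its carbons stood next to carbonyl groups. It expected the diene to be only weakly activated. The forecaster thought the fluorine on C4 would nudge the barrier up a little. The forecaster reasoned that the reaction would run strongly downhill, since carbon-carbon pi bonds would trade for sigma bonds. The fused ring and the fluorine on a newly tetrahedral carbon should trim that gain slightly.

What has to be settled before any energy means anything? Unless something else is named, barriers are counted from the separated molecules and given in electronic energy, in the gas phase, at ωB97M-V/def2-TZVP//B3LYP-D3(BJ)/def2-SVP. How high, then, is the saddle point? The calculation arrives at a barrier of 15.9 kcal/mol at ωB97M-V/def2-TZVP//B3LYP-D3(BJ)/def2-SVP in the gas phase, in electronic energy, above the separated molecules. The blind forecast of 19.0 kcal/mol for the barrier in electronic energy above the separated molecules at ωB97M-V/def2-TZVP//B3LYP-D3(BJ)/def2-SVP in the gas phase turned out 3.1 kcal/mol too high.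

What happens when the count starts at the complex that the two partners form? The same saddle point then carries a barrier of 17.1 kcal/mol at ωB97M-V/def2-TZVP//B3LYP-D3(BJ)/def2-SVP in the gas phase, in electronic energy, above the complex of the two partners. How far apart do the two zeros lie at the level of the optimisation? Counted from the complex of the two partners the barrier in electronic energy at B3LYP-D3(BJ)/def2-SVP in the gas phase is 2.6 kcal/mol higher than counted from the separated molecules. Keep basis-set superposition in mind: with a double-zeta basis, partners that sit close use each other's basis functions, so the complex and the saddle point both come out a few kcal/mol too low relative to the separated molecules.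

And how much of the barrier hangs on the method, with the structures left untouched? Here the calculation sets the levels side by side: with the saddle point and the minima on both sides kept as optimised at B3LYP-D3(BJ)/def2-SVP, the barrier in electronic energy above the separated molecules in the gas phase comes to 9.2 kcal/mol at B3LYP-D3(BJ)/def2-SVP, 13.0 kcal/mol at B3LYP-D3(BJ)/def2-TZVP, 14.8 kcal/mol at M06-2X/def2-TZVP, 7.5 kcal/mol at PBE0-D3(BJ)/def2-SVP and 15.9 kcal/mol at ωB97M-V/def2-TZVP. Taking the shifts one at a time, set against B3LYP-D3(BJ)/def2-SVP, B3LYP-D3(BJ)/def2-TZVP//B3LYP-D3(BJ)/def2-SVP raises the barrier, counted from the separated molecules, by 3.8 kcal/mol; both barriers are in electronic energy in the gas phase. Next, set against B3LYP-D3(BJ)/def2-SVP, M06-2X/def2-TZVP//B3LYP-D3(BJ)/def2-SVP raises the barrier, counted from the separated molecules, by 5.6 kcal/mol; both barriers are in electronic energy in the gas phase. The remaining comparison runs the other way: set against B3LYP-D3(BJ)/def2-SVP, PBE0-D3(BJ)/def2-SVP//B3LYP-D3(BJ)/def2-SVP lowers the barrier, counted from the separated molecules, by 1.7 kcal/mol; both barriers are in electronic energy in the gas phase.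

Where does the step lead? The step has a reaction energy of -48.5 kcal/mol at ωB97M-V/def2-TZVP//B3LYP-D3(BJ)/def2-SVP in the gas phase, in electronic energy, between the separate, relaxed molecules of the two sides. The blind forecast of -40.0 kcal/mol for the reaction energy in electronic energy between the separate, relaxed molecules of the two sides at ωB97M-V/def2-TZVP//B3LYP-D3(BJ)/def2-SVP in the gas phase turned out 8.5 kcal/mol too high. The path spans a reaction energy of -47.3 kcal/mol at ωB97M-V/def2-TZVP//B3LYP-D3(BJ)/def2-SVP in the gas phase, in electronic energy, between the minima at the two ends of the path. The same path spans a reaction energy of -44.1 kcal/mol at B3LYP-D3(BJ)/def2-SVP in the gas phase, in electronic energy, between the minima at the two ends of the path.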